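A: How high is the barrier when this molecule turns about the bond between its isoxazole ring and its dichlorinated benzene ring?

B: Start with the drawing. Here is the molecule: `CNC(=O)c1ccc(-c2coc3cc(O[CH2:8][c:3]4c(C(C)C)o[n:4][c:2]4-[c:9]4[c:1]([Cl:5])ccc[c:7]4[Cl:6])ccc3c2=O)cc1`

A: The moving part is the bond C2-C9. C2 sits in the isoxazole ring, between N4 and C3, and C9 sits in the benzene ring, between C1 and C7.

B: The rest hangs from C3. A methylene carbon holding H8 leads through an oxygen to a chromone ring system, and that system carries a further benzene ring ending in a methyl amide. The isoxazole also holds an isopropyl group on the ring carbon beside C3, and that carbon is bonded to the ring oxygen.

A: What kind of step is this?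

B: The step is the passage of two joined aromatic rings through one plane.

A: Which atoms flank the axis?

B: Of the four atoms beside the axis, C7 bears a chlorine, C1 bears a chlorine, C3 bears a methylene carbon and N4 is bare.

A: The drawing leaves the route open. Which atoms meet as the rings go through?

B: At the transition state C3 faces C1 and N4 faces C7.

A: And what does the other route bring together?

B: One ring bears like groups on both sides of the axis, so the other way through the plane brings the same kinds of group together.

A: How far do the rings turn on the way?

B: In the first minimum the angle between the two ring planes is about 75°, at the transition state 9°, in the second minimum about 75°. At the transition state the torsion C3-C2-C9-C7 comes to 173°.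

A: Which contacts form at the crossing?

B: Take C3 and C1 first: the nearest approach on that side is H8···Cl5 at 2.41 Å. On the opposite edge, N4···Cl6 closes to 2.71 Å at the transition state.

A: Does the frame around the axis give way?

B: At the transition state C2-C9 comes to 1.51 Å; it is 1.48 Å in the first minimum and 1.48 Å in the second minimum. In the first minimum the angle C2-C9-C1 is 122°, at the transition state 126°, in the second minimum 121°.

A: Now the energies. How high is the barrier?

B: Gas phase and electronic energy hold throughout, and the start of the turn is the zero. OrbMol v2, a neural network potential taught on ωB97M-V/def2-TZVPD results, gave the structures and energies; only one starting conformer was followed. The turn passes over a saddle point 24.4 kcal/mol above the start. Start and end differ by 0.0 kcal/mol and count as level.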